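Good morning, everyone. Let us begin at the reactant end of the path, with the whole step drawn out in front of you: `[CH4:7].C#C[NH:9][C:6]#C>>C#[C:6][CH3:7].C#C[NH2:9]`. On the left you have two molecules. One is methane, `[CH4:7]`, whose carbon is C7 and whose hydrogen of interest is H7. The other is `C#C[NH:9][C:6]#C`, a nitrogen, N9, that carries one hydrogen and two alkyne arms; C6 is the carbon of one arm, the carbon bonded directly to N9. On the right you find `C#CC` and `C#CN`.

Compare the two sides and you can count the changes yourself. C7-H7 breaks. N9-C6 breaks. C7-C6 is a new bond, and N9-H7 is a new bond. So two bonds form and two break. Now trace the atoms: the arm that holds C6 leaves N9 and ends up on C7, while H7 goes from C7 to N9. The other arm stays on N9 on both sides of the drawing. In the transition state the reacting atoms form a ring of four atoms.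

You need two conventions for the walk along the path. The level is B3LYP-D3(BJ)/def2-SVP in the gas phase and the energies are given in electronic energy, unless something else is named; a barrier is counted from the complex of the two partners. The bond orders are of Wiberg's kind, in the IAO basis and the charges are IAO charges.

Keep your eyes on the two new bonds, C7-C6 and N9-H7, and on the two old ones, C7-H7 and N9-C6. 26% into the stretch of the path in which the bonds change, the electronic energy at B3LYP-D3(BJ)/def2-SVP in the gas phase stands at 81.6 kcal/mol above the complex of the two partners; C7-C6 is 1.95 Å long (bond order 0.26), N9-H7 is 1.59 Å long (0.09), C7-H7 is 1.11 Å long (0.70), N9-C6 is 1.47 Å long (0.95).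

Where does the transition state lie, then? The transition state comes at 36% of the stretch of the path in which the bonds change. How far have the four bonds come there, judged by bond order? The four forming and breaking bonds have made 47% of their change in bond order at the transition state, on average: by that measure (under 40% early, over 60% late) it is central; where it lies on the way, in per cent of the stretch, is another measure. And how high is it? The calculation finds a barrier of 97.7 kcal/mol in electronic energy above the complex of the two partners at B3LYP-D3(BJ)/def2-SVP in the gas phase. Right beside it stands a barrier of 98.9 kcal/mol in electronic energy above the complex of the two partners at ωB97M-V/def2-TZVP//B3LYP-D3(BJ)/def2-SVP in the gas phase.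

Do the bonds change together or one after the other? Along the path C7-H7 and C7-C6 change together, and along the path C7-H7 changes before N9-C6. Where does N9-C6 reach half of its change? N9-C6 reaches half of its change at 72% of the stretch of the path in which the bonds change.

Now return to N9-C6, and to H7, the atom that moves between C7 and N9. 50% into the stretch of the path in which the bonds change, the electronic energy at B3LYP-D3(BJ)/def2-SVP in the gas phase stands at 74.7 kcal/mol above the complex of the two partners; C7-C6 is 1.79 Å long (bond order 0.84), N9-H7 is 1.03 Å long (0.80), C7-H7 is 1.94 Å long (0.03), N9-C6 is 1.54 Å long (0.75).

The point at 50% of that stretch is not the path's end: its energy stands 84.4 kcal/mol above the minimum at the product end of the path. The calculation gives a reaction energy in electronic energy between the minima at the two ends of the path at B3LYP-D3(BJ)/def2-SVP in the gas phase that comes to -9.7 kcal/mol.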